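`N#CC[C:1]1(CC#N)[CH2:9][C:5](=O)[CH2:8]1`

The bonds to look at are C9-C1, C8-C5, C9-C5 and C1-C8 in this reaction: `N#CC[C:1]1(CC#N)[CH2:9][C:5](=O)[CH2:8]1>>N#CC[C:1](CC#N)=[CH2:8].O=[C:5]=[CH2:9]`. The step drawn here, read from left to right, is a [2+2] cycloreversion of a cyclobutanone to a ketene and an alkene. The starting material `N#CC[C:1]1(CC#N)[CH2:9][C:5](=O)[CH2:8]1` is a four-membered ring made of C1, C9, C5 and C8. C5 is the ketone carbon and carries the oxygen. C9 and C8 are methylene carbons, one on each side of C5, and each of them is also bonded to C1. C1 is a quaternary carbon: besides its two ring bonds it bears two identical cyanomethyl arms, each a methylene carrying a cyano group. The ring is opened at two bonds that share no atom. C9-C1 breaks, and C8-C5 breaks. C9-C5 rises to a double bond, and C1-C8 rises to a double bond. That leaves two separate molecules: the ketene `[CH2:9]=[C:5]=O`, in which C5 bears the oxygen and C9 two hydrogens, and the alkene `[CH2:8]=[C:1](CC#N)CC#N`, in which C1 bears the two cyanomethyl arms and C8 is a terminal methylene. B3LYP-D3(BJ)/def2-SVP for energies, geometries and harmonic frequencies alike, an ideal gas at 298.15 K and 1 atm; in this class one molecule passes through the saddle point, and barriers count from the reactant at its lowest located minimum. Three terms lead from the electronic barrier to the free energy of activation: zero-point energy, thermal enthalpy, and minus the temperature times the entropy, each as a change. This step has an electronic barrier of 49.5 kcal/mol; in free energy it stands at 47.9 kcal/mol: a correction of -1.6 kcal/mol. The corrections of 53 counted steps of the class have a median of -1.9 kcal/mol; four fifths lie from -2.7 kcal/mol to -1.4 kcal/mol; the step told here lies inside that range. The electronic barrier of a further step, lowered by 1.9 kcal/mol, estimates the barrier in free energy; the margin, 0.8 kcal/mol, was enough for at least four in five counted steps. Here: 49.5 kcal/mol less 1.9 kcal/mol leaves 47.6 kcal/mol, against 47.9 kcal/mol computed: 0.3 kcal/mol apart, inside the margin.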